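Groups on the reacting atoms, straight off the drawing: `CC(C)(C)/[CH:1]=[CH:8]/C(=[OH+])[C:5](F)=[CH2:9]>>CC(C)(C)[C@H:1]1[CH2:9][C+:5](F)C(O)=[CH:8]1`. As drawn, from left to right, this step is a Nazarov cyclisation.

C1 carries a tert-butyl group and one hydrogen. Its double bond to C8 is drawn trans. C8 carries one hydrogen and is bonded to the carbonyl carbon, which has no label in my drawing, so I'll just call it that. The oxygen on that carbon has a proton on it, and the positive charge of the reactant is drawn on this oxygen. On the other side of the carbonyl carbon sits C5, which carries a fluorine and is doubly bonded to C9, a methylene end. So the reactant is a protonated ketone with an alkene arm on each side of the carbonyl carbon: one arm ends at C1 with its tert-butyl group, the other at C9 with its two hydrogens. Read as a chain of five carbons, C1 and C9 are the two ends, and these are the atoms that get joined.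

Bond changes, to keep straight: C9-C1 forms. C9-C5 drops to a single bond. C8-C1 drops to a single bond. The carbon-oxygen bond is drawn single on the product side, and a new double bond links C8 to the carbon bearing that oxygen.

The product is a five-membered carbocycle with a neutral hydroxyl group on one ring carbon. C1 is now a stereocentre with the tert-butyl group and one hydrogen, C9 is a ring methylene, and the positive charge is drawn on C5, next to its fluorine.

Electronic energies in the gas phase, barriers from the reactant at its lowest located minimum; both levels on geometries from B3LYP-D3(BJ)/def2-SVP. The barrier of this step: 22.1 kcal/mol at B3LYP-D3(BJ)/def2-SVP; 21.7 kcal/mol at B3LYP-D3(BJ)/def2-TZVP; the move, -0.4 kcal/mol. Its class, 73 steps computed alike, has a median of -0.4 kcal/mol for that change, with eight of ten from -1.4 kcal/mol to +0.2 kcal/mol: this step lies inside that span. A small median move, -0.4 kcal/mol: what counts on a next step of this class computed alike is the allowance, 1.0 kcal/mol around the barrier at B3LYP-D3(BJ)/def2-SVP with the median added: it held in eight of ten or more of these steps. For this step too the sum came within the allowance: 21.7 kcal/mol, 0.0 kcal/mol from its barrier at B3LYP-D3(BJ)/def2-TZVP; taken as it is, the barrier at B3LYP-D3(BJ)/def2-SVP misses that at B3LYP-D3(BJ)/def2-TZVP by 0.4 kcal/mol; this step is one of the 73 steps counted.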